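What could the forecaster see? It had the drawn reaction, `C1CCC([C:4]2=[CH:7][CH2:1]C[CH2:5]2)C1>>C1CCC([C:4]2=[CH:5]C[CH:1]=[CH:7]2)C1.[H][H]`, and the list of the bonds that change. The step drawn here, read from left to right, is a loss of dihydrogen from a five-membered ring (a 1,4-elimination across the ring).

The drawing can be read with care. The reactant holds a five-membered ring with one double bond, between C4 and C7, and C4 carries a cyclopentyl group. C5 is joined to C4 and C1 is joined to C7, and both of these carbons are bonded to the one unlabelled ring carbon. H5 sits on C5 and H1 sits on C1. The bonds H5-C5 and C1-H1 break, and H5-H1 forms. In the product C5-C4 has risen to a double bond, C7-C1 has risen to a double bond, and C4-C7 has dropped to a single bond. The height of the barrier, the distances at the saddle point and the look of the transition state all stay hidden in a drawing. The forecaster had no number for any of them.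

So what could be reasoned from the structures alone? The forecaster reasoned that a five-membered ring would make this elimination demanding. It thought the two hydrogens would start apart from each other. It expected both carbon-hydrogen bonds to stretch before the hydrogens could meet. The forecaster judged the cyclopentyl group to be a bystander that would lower the barrier only slightly. The forecaster concluded that this stretching would govern the height of the barrier, and it guessed a figure for that height. The forecaster assumed that the step would be uphill, since a stable alkene and two carbon-hydrogen bonds would be traded for dihydrogen and a diene. It reasoned that this would push the transition state toward the product side. It therefore expected a late saddle point, with a forming hydrogen-hydrogen distance close to that of free dihydrogen yet still stretched. The forecaster guessed one value for H5-C5 and one for H5-H1.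

Each of these items has to be checked in turn, and the energies come first: energies are given in electronic energy at ωB97M-V/def2-TZVP//B3LYP-D3(BJ)/def2-SVP in the gas phase, unless something else is named, and a barrier is counted from the minimum at the reactant end of the path. What does the whole step cost? The calculation arrives at a 31.2 kcal/mol reaction energy in electronic energy between the minima at the two ends of the path at ωB97M-V/def2-TZVP//B3LYP-D3(BJ)/def2-SVP in the gas phase. And how high is the climb on the way there? The step needs a barrier in electronic energy above the minimum at the reactant end of the path at ωB97M-V/def2-TZVP//B3LYP-D3(BJ)/def2-SVP in the gas phase that comes to 65.0 kcal/mol. The blind forecast of 66.0 kcal/mol for the barrier in electronic energy above the minimum at the reactant end of the path at ωB97M-V/def2-TZVP//B3LYP-D3(BJ)/def2-SVP in the gas phase came out 1.0 kcal/mol too high, which counts as a hit.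

Where do the hydrogens stand at that point? The starting structure has H5-C5 at 1.11 Å at the reactant end of the path and C1-H1 at 1.11 Å. The optimised saddle structure has H5-C5 at 1.57 Å at the transition state. The forecast of 1.45 Å for H5-C5 came out 0.12 Å too short. What of the other carbon? H5-C5 at the transition state, 1.57 Å, and C1-H1, 1.57 Å, are about the same. For the new bond, the calculation reports H5-H1 at 0.76 Å at the product end of the path and H5-H1 at 0.99 Å at the transition state. As for the hydrogen-hydrogen contact, the forecast of 0.98 Å for H5-H1 came out 0.01 Å too short, which counts as a hit.

Distances give one measure, and a second one is needed now: by bond order is meant the Wiberg bond order in the IAO basis, by charge the IAO charge, at B3LYP-D3(BJ)/def2-SVP. What remains of the three bonds to hydrogen? The saddle structure carries an H5-H1 bond order of 0.48 at the transition state, an H5-C5 bond order of 0.40 and a C1-H1 bond order of 0.40. And what of the ring? It carries a C5-C4 bond order of 1.36, a C7-C1 bond order of 1.39 and a C4-C7 bond order of 1.46.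

Do the departing hydrogens carry charge? The calculation has 0.12 e on H5 at the reactant end of the path and 0.01 e on H5 at the transition state. The other hydrogen shows 0.12 e on H1 at the reactant end of the path and 0.00 e on H1 at the transition state. The carbons that hold them need the same check, and here the values are -0.24 e on C5 at the reactant end of the path and -0.17 e on C5 at the transition state. The remaining carbon has -0.24 e on C1 at the reactant end of the path and -0.15 e on C1 at the transition state.

How far has each bond travelled by the saddle point? H5-H1 stands at 49% of its change in bond order. H5-C5 stands at 58% of its change in bond order, and C1-H1 stands at 58% of its change in bond order. Do the two departing hydrogens keep pace with each other? H5-C5 and C1-H1 are about equally far along at the transition state, and along the path H5-C5 and C1-H1 change together. Does anything interrupt the way from one end to the other? The path runs in one stage. One figure remains for the step as a whole. The three forming and breaking bonds have made 55% of their change in bond order on average at the transition state. The blind forecast that the transition state would be late does not hold: the saddle point is central.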